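On seeing `CC[CH:8]=[C:7]=O.FC(F)(F)c1cccc([CH:2]=[O:4])c1>>CC[C@H:8]1[C:7](=O)[O:4][C@@H:2]1c1cccc(C(F)(F)F)c1` the forecaster thought that the central ketene carbon C7 would be the natural electrophilic site. As drawn, from left to right, this step is a [2+2] cycloaddition of a ketene with a carbonyl compound to a beta-lactone. Partner A is `CC[CH:8]=[C:7]=O`, which bears C7 and C8, and partner B is `[O:4]=[CH:2]c1cccc(C(F)(F)F)c1`, which bears C2 and O4. C7 is bonded to C8 and bears the ketene oxygen, and O4 is the oxygen of the carbonyl group on C2. Partner A carries an ethyl group on C8, and partner B carries on C2 a benzene ring with a trifluoromethyl group. Two bonds form, C8-C2 and C7-O4. The product as drawn holds a four-membered lactone ring, with the ethyl group and the aryl group on neighbouring ring carbons.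

The two cumulated double bonds were expected to leave C7 poorly shielded. The forecaster reasoned that the lone pair on O4 would be the natural nucleophile. The forecaster concluded that C7-O4 would be well on its way to a single bond at the transition state. C8-C2 was expected to lag, with its two carbons still well apart. Such an uneven approach was expected to build up charge separation. The forecaster assumed that no catalyst and no surrounding medium would stabilize that separation. It concluded that this should push the barrier up. The forecaster reasoned that the trifluoromethyl group would withdraw density from the carbonyl group and lower the nucleophilicity of O4. It reasoned that this too should raise the barrier. With one bond expected to be far along and the other barely begun, the transition state should stand in the central region between reactants and product.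

The calculation locates a saddle point with a single imaginary frequency of 263i cm-1. The first contact to examine joins the ketene centre to the carbonyl oxygen. The optimised structure has a C7-O4 distance of 1.63 Å at the transition state. The forecast of 1.80 Å for C7-O4 was 0.17 Å too long. The closed ring has a C7-O4 distance of 1.37 Å at the product end of the path. Attention then passes to the two carbon termini. At the saddle point they stand apart with a C8-C2 distance of 2.55 Å at the transition state. The forecast of 2.30 Å for C8-C2 was 0.25 Å too short. Ring closure brings a C8-C2 distance of 1.55 Å at the product end of the path.

Bond orders come next. Charges are IAO charges and bond orders are Wiberg bond orders in the IAO basis, at B3LYP-D3(BJ)/def2-SVP. The bond order of C8-C2 at the transition state, 0.25, is smaller than that of C7-O4, 0.59. As drawn, C8-C7 drops to a single bond, and C2-O4 drops to a single bond. The saddle point has a C8-C7 bond order of 1.37 at the transition state and a C2-O4 bond order of 1.37. C7-O4 has covered 55% of the way to its product bond order, and C8-C2 has covered 26% of the way to its product bond order. On average the two forming bonds stand at 41% of their change in bond order, with a synchronicity of 0.64 at the transition state. Where, then, does the saddle point stand between the two ends? The blind forecast that the transition state would be central holds: the saddle point is central. At the transition state, C8-C2 is less advanced than C7-O4. Of the stretching of the two forming bonds in the imaginary mode, C7-O4 makes up 83%. The path has a single stage.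

Charge moves between the partners as well: partner A has taken up 0.08 e of charge at the transition state, and partner B has given up 0.08 e of charge at the transition state. Within partner B the oxygen has a charge of -0.39 e on O4 at the reactant end of the path and a charge of -0.33 e on O4 at the transition state. The carbon of the same carbonyl group has a charge of 0.25 e on C2 at the reactant end of the path and a charge of 0.18 e on C2 at the transition state. The frontier orbitals come next. Partner A has the HOMO of partner A at -6.3 eV at B3LYP-D3(BJ)/def2-SVP and the LUMO of partner A at -1.0 eV at B3LYP-D3(BJ)/def2-SVP. Partner B has the HOMO of partner B at -7.5 eV at B3LYP-D3(BJ)/def2-SVP and the LUMO of partner B at -2.3 eV at B3LYP-D3(BJ)/def2-SVP. The gap from the HOMO of partner B to the LUMO of partner A at B3LYP-D3(BJ)/def2-SVP, 6.5 eV, is larger than the gap from the HOMO of partner A to the LUMO of partner B at B3LYP-D3(BJ)/def2-SVP, 3.9 eV.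

What remains is the cost of reaching this structure. Barriers are counted from the complex of the two partners; unless something else is named they are given in electronic energy, in the gas phase, at ωB97X-D/def2-TZVP//B3LYP-D3(BJ)/def2-SVP. Taken apart into its two partners, the saddle point offers a first answer: the electronic distortion energy of partner B at B3LYP-D3(BJ)/def2-SVP in the gas phase, 5.1 kcal/mol, is smaller than that of partner A, 24.1 kcal/mol. Set against these stands an electronic interaction energy of -13.1 kcal/mol between the two distorted partners at the transition state at B3LYP-D3(BJ)/def2-SVP in the gas phase. The step as a whole carries a reaction energy in electronic energy between the minima at the two ends of the path at ωB97X-D/def2-TZVP//B3LYP-D3(BJ)/def2-SVP in the gas phase that comes to -28.2 kcal/mol. The calculation also has a barrier of 21.9 kcal/mol in electronic energy above the complex of the two partners at B3LYP-D3(BJ)/def2-SVP in the gas phase. Beside it stands a barrier of 16.2 kcal/mol in electronic energy above the separated molecules at B3LYP-D3(BJ)/def2-SVP in the gas phase. Keep basis-set superposition in mind: with a double-zeta basis, partners that sit close use each other's basis functions, so the complex and the saddle point both come out a few kcal/mol too low relative to the separated molecules. How far does a surrounding continuum move that barrier? Going from the gas phase to the SMD (solvation model based on density) continuum model of acetonitrile at B3LYP-D3(BJ)/def2-SVP, in electronic energy, lowers the barrier, counted from the separated molecules, by 1.5 kcal/mol. Going from the gas phase to the SMD (solvation model based on density) continuum model of toluene at B3LYP-D3(BJ)/def2-SVP, in electronic energy, moves the barrier, counted from the separated molecules, by 0.4 kcal/mol, which counts as about the same. Last comes the climb itself, with a barrier of 26.4 kcal/mol in electronic energy above the complex of the two partners at ωB97X-D/def2-TZVP//B3LYP-D3(BJ)/def2-SVP in the gas phase. The blind forecast of 30.0 kcal/mol for the barrier in electronic energy above the complex of the two partners at ωB97X-D/def2-TZVP//B3LYP-D3(BJ)/def2-SVP in the gas phase was 3.6 kcal/mol too high.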